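`N#CC/[CH:6]=[CH:9]/[CH2:5][B:4](Cl)Cl>>N#CC[C@H:6]([CH:9]=[CH2:5])[B:4](Cl)Cl`

`Cl[B:4](Cl)[CH2:5]/[CH:9]=[CH:6]/c1ccc(Br)cc1>>Cl[B:4](Cl)[C@@H:6](c1ccc(Br)cc1)[CH:9]=[CH2:5]`

The two reactions drawn here belong to one class: read from left to right, each is a 1,3-borotropic shift of an allylboron compound.

One thing differs between the two structures: the group on C6. In the cyanomethyl member, C6 carries a methylene with a cyano group on its end; in the 4-bromophenyl member, it carries a benzene ring with bromine para to the point of attachment. Everything else is shared. Each reactant is an allyl dichloroborane: B4 holds two chlorines and sits on the methylene carbon C5, C5 is joined to C9, and C9 is double-bonded to C6. Note for later: boron changes ends of this three-carbon unit. In both reactions, B4-C6 forms and B4-C5 breaks. C5-C9 rises to a double bond, and C9-C6 drops to a single bond. Position of the varied group: directly on C6, an atom that gains a bond, with nothing in between the group and the new bond to boron. Each product is also an allyl dichloroborane. Its C6 bears B4, one hydrogen, the varied group and C9, and C9 and C5 now make a vinyl unit with C5 as the terminal methylene. C6 is a stereocentre, and each product is drawn as a single stereoisomer.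

Each structure is the one optimised at B3LYP-D3(BJ)/def2-SVP, whatever the level of its energy; a barrier means, for both members, the height above the reactant at its lowest located minimum; at 1.0 kcal/mol or less a gap counts as too close to call; all barriers here are electronic energies in the gas phase.

The barriers at B3LYP/def2-SVP are 27.1 kcal/mol for the cyanomethyl member and 28.7 kcal/mol for the 4-bromophenyl member; the cyanomethyl member's is the lower by 1.6 kcal/mol.

At B3LYP-D3(BJ)/def2-SVP one finds a barrier of 24.7 kcal/mol for the cyanomethyl member and of 26.1 kcal/mol for the 4-bromophenyl member; the gap is 1.4 kcal/mol, and the lower barrier is the cyanomethyl member's.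

With the change of level the cyanomethyl member's barrier moves by -2.4 kcal/mol and the 4-bromophenyl member's by -2.6 kcal/mol; the 4-bromophenyl member's barrier less the cyanomethyl member's makes a gap of +1.6 kcal/mol before the change and of +1.4 kcal/mol after, a move of 0.2 kcal/mol.

Taking the counted pairs of the class together, 130 pairs of 95 reactions, the same change of level moves a barrier by 2.5 kcal/mol in the median and a pair's gap by 0.6 kcal/mol, sizes without sign; eight of ten gaps move by 1.1 kcal/mol or less; counted over the 90 pairs whose gap is called at B3LYP/def2-SVP: the same order at B3LYP-D3(BJ)/def2-SVP in 83, the other order in none, too close to call in 7; the count takes in this pair too.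

For a further pair of this class, take the gap at B3LYP/def2-SVP as the estimate of the gap at B3LYP-D3(BJ)/def2-SVP, usually to within 1.1 kcal/mol; against a gap's 0.6 kcal/mol, a barrier's own median move is 2.5 kcal/mol: twice as much or more; these numbers leave aside how near either level comes to the truth.

This pair's own move of the gap, 0.2 kcal/mol, lies within the 1.1 kcal/mol that covers eight cases of ten; the order of the two holds, with the cyanomethyl member the lower at B3LYP/def2-SVP as at B3LYP-D3(BJ)/def2-SVP.

How often such an estimate holds was counted on some computed cases of the class; for further cases it may hold less often.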